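The forecaster's first thought on seeing the structures was to ask which end of each molecule would meet which. The drawing to reason from is this: `CC[CH:3]=[N+:7]=[N-:4].C[C:8]#[C:9]c1cccnc1>>CC[C@@H:3]1[N:7]=[N:4][C:9](c2cccnc2)=[C:8]1C`. The step drawn here, read from left to right, is a 1,3-dipolar cycloaddition of a diazo compound to an alkyne. Partner A is `CC[CH:3]=[N+:7]=[N-:4]`, which bears C3, N4 and N7, and partner B is `C[C:8]#[C:9]c1cccnc1`, which bears C8 and C9.

Read from the drawing, partner A ends in C3, which carries an ethyl group and a hydrogen, and in the terminal nitrogen N4, with N7 between them. Partner B is an internal alkyne: C8 carries a methyl group and C9 carries the pyridine ring. The labels pair C3 with C8 and N4 with C9, so two bonds form, C3-C8 and N4-C9. The ring drawn in the product has five atoms: C3, N7, N4, C9 and C8. In that product C3-N7 drops to a single bond, C8-C9 is drawn as a double bond, and N7 and N4 share a double bond.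

The forecaster reasoned that the pyridine ring would stabilise a partial charge at C9. It concluded that the forming N4-C9 bond should lag behind C3-C8. It expected a definite length for each bond, with C3-C8 the shorter and N4-C9 the longer. The forecaster judged the diazo compound to be a reactive dipole. It judged the alkyne to be internal, disubstituted and only mildly activated by the aryl ring. It thought a barrier counted from the pre-reactive complex should sit between those two influences. The forecaster reasoned that two new sigma bonds would be formed at the price of only one pi bond on each molecule. It concluded that the step should be exothermic and that the transition state should be early.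

What do the two new contacts measure in the optimised structures? Along the computed path stand C3-C8 measuring 1.50 Å at the product end of the path and C3-C8 measuring 2.22 Å at the transition state. The forecast of 2.20 Å for C3-C8 turned out 0.02 Å too short, which counts as a hit. Turning to the nitrogen end of the ring, the path holds N4-C9 measuring 1.44 Å at the product end of the path and N4-C9 measuring 2.42 Å at the transition state. The forecast of 2.50 Å for N4-C9 turned out 0.08 Å too long, which counts as a hit.

How far have the bonds come at the saddle point? The charges are IAO charges and the bond orders are of Wiberg's kind, in the IAO basis, at B3LYP-D3(BJ)/def2-SVP. The two new bonds show C3-C8 with a bond order of 0.31 at the transition state and N4-C9 with a bond order of 0.20. The three bonds already present stand as C3-N7 with a bond order of 1.29, C8-C9 with a bond order of 2.45 and N7-N4 with a bond order of 2.31. On the scale from reactant to product, C3-C8 stands at 31% of its change in bond order, and N4-C9 stands at 19% of its change in bond order. On average the two forming bonds stand at 25% of their change in bond order. The blind forecast that the transition state would be early holds: the saddle point is early. The path has a single stage.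

Charge passes between the molecules as well: partner A has given up 0.13 e of charge at the transition state, and partner B has taken up 0.13 e of charge at the transition state. The frontier orbitals of the separate molecules set out the two possible pairings. Partner A has the HOMO of partner A at -5.7 eV at B3LYP-D3(BJ)/def2-SVP and the LUMO of partner A at -1.2 eV at B3LYP-D3(BJ)/def2-SVP. Partner B has the HOMO of partner B at -6.5 eV at B3LYP-D3(BJ)/def2-SVP and the LUMO of partner B at -1.2 eV at B3LYP-D3(BJ)/def2-SVP. The gap from the HOMO of partner A to the LUMO of partner B at B3LYP-D3(BJ)/def2-SVP, 4.5 eV, is smaller than the gap from the HOMO of partner B to the LUMO of partner A at B3LYP-D3(BJ)/def2-SVP, 5.3 eV.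

Now the energies. The setting, unless another is named: electronic energy, ωB97M-V/def2-TZVP//B3LYP-D3(BJ)/def2-SVP, the gas phase, with a barrier measured from the complex of the two partners. The step as a whole carries a reaction energy of -53.6 kcal/mol in electronic energy between the minima at the two ends of the path at ωB97M-V/def2-TZVP//B3LYP-D3(BJ)/def2-SVP in the gas phase. What does each partner pay to reach its saddle-point geometry? The electronic distortion energy of partner A at B3LYP-D3(BJ)/def2-SVP in the gas phase, 14.7 kcal/mol, is larger than that of partner B, 11.4 kcal/mol. Against this stands an electronic interaction energy of -13.4 kcal/mol between the two distorted partners at the transition state at B3LYP-D3(BJ)/def2-SVP in the gas phase. One figure for the climb is a barrier of 12.8 kcal/mol in electronic energy above the separated molecules at B3LYP-D3(BJ)/def2-SVP in the gas phase. The saddle point itself carries a barrier of 20.5 kcal/mol in electronic energy above the complex of the two partners at ωB97M-V/def2-TZVP//B3LYP-D3(BJ)/def2-SVP in the gas phase. The blind forecast of 17.0 kcal/mol for the barrier in electronic energy above the complex of the two partners at ωB97M-V/def2-TZVP//B3LYP-D3(BJ)/def2-SVP in the gas phase turned out 3.5 kcal/mol too low.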